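Problem. Consider the rearrangement `C=[C:9]=[C:4](N)[N:1](N)[CH:6](C)N>>C=[C:9](/[C:4](N)=[N:1]/N)[CH:6](C)N`, in which the carbon C6 with its methyl and amino groups stands on N1 in the reactant and on C9 in the product. How high is the barrier, and is the transition state early, central or late? On the convention of the answer: barriers are counted from the reactant as the data set optimised it on its own; unless something else is named they are given in electronic energy, in the gas phase, at B3LYP-D3/TZVP. The saddle point and the energies, at B3LYP-D3/TZVP, come from the RGD1 data set, which assigned the saddle point to this reaction with a trained classifier and reports no path followed from it at a DFT level; ours, on the data set's geometries, are the bond orders and charges, at B3LYP-D3(BJ)/def2-SVP. The data set lists this step in the opposite direction: the side told here as the reactant is the one that it lists as the product, and the barrier told here is counted from the data set's own energies of the saddle point and of that side.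

Solution. What has to be known before any number is asked for? The bonds. In the reactant `C=[C:9]=[C:4](N)[N:1](N)[CH:6](C)N`, N1 bears an amino group, the carbon C6 and the carbon C4; C4 bears an amino group of its own and is doubly bonded to C9, the middle carbon of an allene whose other end is a methylene group. In the product `C=[C:9](/[C:4](N)=[N:1]/N)[CH:6](C)N`, C6 is bonded to C9. So C6-N1 breaks and C6-C9 forms. The drawn structures show two further changes: C4-C9 drops to a single bond, and C4-N1 rises to a double bond. The terminal double bond to the methylene group is drawn the same on both sides.

What shape does the saddle point have? The atoms N1, C4, C9 and C6 are the ones involved, and C6 exchanges one end of the N1, C4, C9 chain for the other, so the reacting atoms form a ring of four.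

How closely is C6 held by either partner at the saddle point? The geometry has C6-N1 at 2.52 Å and C6-C9 at 2.63 Å at the transition state. Distances alone do not say what bonding remains, and a second measure is needed: the bond orders are of Wiberg's kind, in the IAO basis and the charges are IAO charges, at B3LYP-D3(BJ)/def2-SVP on the data set's geometries. By that measure the calculation gives a C6-N1 bond order of 0.16 at the transition state and a C6-C9 bond order of 0.28.

How do these two bonds compare, each against its own change between reactant and product? On each share: C6-N1 has made 84% of its change in bond order, and C6-C9 has made 28% of its change in bond order. On the comparison: C6-N1 is further along than C6-C9 at the transition state.

What of the chain that C6 leaves and joins? There the calculation gives a C4-C9 bond order of 1.25 at the transition state and a C4-N1 bond order of 1.51.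

Does the carbon between its two partners carry charge? The calculation puts 0.10 e on C6, with -0.27 e on N1 and -0.28 e on C9.

Where, then, does the saddle point stand between the two sides? On the mean of the two shares: on average the two forming and breaking bonds stand at 56% of their change in bond order. On the verdict: the transition state is central.

Now the energies. How high is the climb? The calculation gives a barrier in electronic energy at B3LYP-D3/TZVP in the gas phase (above the reactant as the data set optimised it on its own) that comes to 48.1 kcal/mol. How do the two sides stand against each other? The calculation gives a -30.2 kcal/mol reaction energy in electronic energy at B3LYP-D3/TZVP in the gas phase (between the molecules of the two sides, each as the data set optimised it on its own). And what does the way back cost? For that the calculation gives a 78.3 kcal/mol reverse barrier in electronic energy at B3LYP-D3/TZVP in the gas phase (above the product as the data set optimised it on its own).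

Answer: a barrier of 48.1 kcal/mol in electronic energy at B3LYP-D3/TZVP in the gas phase (above the reactant as the data set optimised it on its own); a central transition state.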